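The forecaster thought first of a cycloaddition in which the ring diene would add across the double bond of the substituted alkene through a single transition state. What the drawings show: `C[C:3]1=[CH:7]C[CH:9]=[CH:4]1` is a five-membered ring with a methyl group on C3, and its diene runs C7, C3, C4, C9. The alkene `N#C/[CH:6]=[CH:8]/Cl` carries the cyano group on C6 and the chlorine on C8. C7-C6 forms and C9-C8 forms, which gives the bicyclic product `C[C:3]1=[CH:4][C@@H:9]2C[C@H:7]1[C@@H:6](C#N)[C@@H:8]2Cl`. In the drawn structures C7-C3 drops to a single bond, C4-C9 drops to a single bond, C6-C8 drops to a single bond, and C3-C4 rises to a double bond. For naming from here on: partner A is `C[C:3]1=[CH:7]C[CH:9]=[CH:4]1`, which bears C3, C4, C7 and C9, and partner B is `N#C/[CH:6]=[CH:8]/Cl`, which bears C6 and C8.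

The forecaster reasoned that the diene would be the electron-rich side and the alkene the electron-poor side. From that pairing it expected a barrier that would not cost a great deal, and it expected a transition state before the midpoint of the reaction with both new bonds still long. The forecaster argued that the cyano group on C6 should pull electron density away from C8. The diene should then engage C8 more strongly, so the bond to C8 was expected to be the shorter of the two and the bond to C6 the longer. The forecaster thought the chlorine on C8 would damp this difference through its lone pairs and would leave its direction unchanged. The methyl group on C3 was expected to nudge the barrier down a little.

Now the calculation, geometry first. The reacting atoms form a ring of six atoms at the exo saddle point, and the vibrational analysis there shows a single imaginary frequency of 451i cm-1. The optimised saddle point has C7-C6 at 2.33 Å at the transition state. On this bond, the forecast of 2.35 Å for C7-C6 came out 0.02 Å too long, which counts as a hit. For reference, the finished bond is C7-C6 at 1.58 Å at the product end of the path. The other new bond is C9-C8 at 2.15 Å at the transition state. The forecast of 2.15 Å for C9-C8 came out exactly right, which counts as a hit. At the end of the path the calculation has C9-C8 at 1.55 Å at the product end of the path.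

Next question: how far along are the bonds at the saddle point? A note on conventions: the bond orders are of Wiberg's kind, in the IAO basis and the charges are IAO charges, at B3LYP-D3(BJ)/def2-SVP. In those terms, C7-C6 has covered 32% of the way to its product bond order at the transition state, and C9-C8 has covered 42% of the way to its product bond order. As a single figure, on average the two forming bonds stand at 37% of their change in bond order. The bonds inside the two partners are C7-C3 with a bond order of 1.43, C4-C9 with a bond order of 1.40 and C6-C8 with a bond order of 1.40. The middle bond of the diene is C3-C4 with a bond order of 1.39. Regarding the position of the saddle point on the path, the blind forecast that the transition state would be early holds: this is an early transition state.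

Some electron bookkeeping for later use. The frontier orbitals leave a gap of 3.9 eV from the HOMO of partner A to the LUMO of partner B at B3LYP-D3(BJ)/def2-SVP, and the gap from the HOMO of partner B to the LUMO of partner A at B3LYP-D3(BJ)/def2-SVP, 7.3 eV, is larger than the gap from the HOMO of partner A to the LUMO of partner B at B3LYP-D3(BJ)/def2-SVP, 3.9 eV. At the saddle point partner A has given up 0.20 e of charge at the transition state.

Last, the energies. Convention for these notes: the level is ωB97M-V/def2-TZVP//B3LYP-D3(BJ)/def2-SVP in the gas phase and the energies are given in electronic energy, unless something else is named; a barrier is counted from the separated molecules. Splitting the barrier into parts, the 16.3 kcal/mol of electronic energy to distort partner A, the 13.7 kcal/mol of electronic energy to distort partner B and the electronic interaction energy of -20.4 kcal/mol between them add up to the barrier of 9.6 kcal/mol in electronic energy above the separated molecules at B3LYP-D3(BJ)/def2-SVP in the gas phase. The continuum models are worth one line: going from the gas phase to the SMD (solvation model based on density) continuum model of acetonitrile at B3LYP-D3(BJ)/def2-SVP, in electronic energy, moves the barrier, counted from the separated molecules, by 0.4 kcal/mol, which counts as about the same. The whole reaction comes with a reaction energy of -34.0 kcal/mol in electronic energy between the separate, relaxed molecules of the two sides at ωB97M-V/def2-TZVP//B3LYP-D3(BJ)/def2-SVP in the gas phase. The number to remember for the climb is a 14.9 kcal/mol barrier in electronic energy above the separated molecules at ωB97M-V/def2-TZVP//B3LYP-D3(BJ)/def2-SVP in the gas phase. Against that value, the blind forecast of 17.0 kcal/mol for the barrier in electronic energy above the separated molecules at ωB97M-V/def2-TZVP//B3LYP-D3(BJ)/def2-SVP in the gas phase came out 2.1 kcal/mol too high.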